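I start with the drawn ring, `C[C:6]1=[C:7](C(F)F)[CH2:8][O:1][S@@:4](=O)[CH2:3]1`. Six atoms close it: C3, S4, O1, C8, C7 and C6. I read the substituents one by one. C6 bears a methyl group. C7 bears the difluoromethyl group. C6 and C7 share the one carbon-carbon double bond of the ring. C3 is a methylene group next to C6, and it is tied to S4. C8 is a methylene group next to C7, and it is tied to O1. S4 sits between C3 and O1, and it also bears an oxygen outside the ring. So the sulfur and the ring oxygen each hang on a methylene carbon.

Where can this ring come apart? The two methylene carbons are the places I look at. The step as drawn is `C[C:6]1=[C:7](C(F)F)[CH2:8][O:1][S@@:4](=O)[CH2:3]1>>C[C:6]([C:7](C(F)F)=[CH2:8])=[CH2:3].O=[S:4]=[O:1]`. Two bonds break: C3-S4 and C8-O1. The fragment with S4 and O1 leaves as sulfur dioxide, `O=S=O`. The carbon fragment stays as `C=C(C)C(=C)C(F)F`.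

I will want charges beside the lengths, and by bond order is meant the Wiberg bond order in the IAO basis, by charge the IAO charge, at B3LYP-D3(BJ)/def2-SVP.

Back to the drawing. C3-C6 rises to a double bond. C7-C8 rises to a double bond. C6-C7 drops to a single bond. O1-S4 rises to a double bond. The methyl and difluoromethyl groups stay on C6 and C7 from start to end.

Now the fork. It lies outside the bonds. Both paths start from this ring, break C3-S4 and C8-O1, and end in the same two molecules. The reacting atoms form a ring of six atoms at each transition state. The paths differ by name: one is endo, the other exo. Which of the two comes with the lower barrier, and by how much?

From the structures one could argue for an answer. The forecaster reasoned that the two shapes would differ in the oxygen that stays on S4. In the endo shape that oxygen would lie over the forming diene. In the exo shape the lone pair on S4 would lie there. The forecaster argued that the oxygen lone pairs would give a stabilising contact with C6 and C7. It reasoned that the lone pair on S4 would be better placed pointing away from the ring. It thought that the methyl and difluoromethyl groups would bother neither shape. The forecaster expected that the difluoromethyl group would trim the contact. The forecaster expected that the endo path would have the lower barrier. It guessed a figure for the gap as well.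

Here the level is ωB97M-V/def2-TZVP//B3LYP-D3(BJ)/def2-SVP in the gas phase, energies are told in electronic energy and a barrier is measured from the reactant at its lowest located minimum, save where something else is named. The blind forecast that the endo path would have the lower barrier holds: the barrier in electronic energy above the reactant at its lowest located minimum at ωB97M-V/def2-TZVP//B3LYP-D3(BJ)/def2-SVP in the gas phase on the endo path, 22.3 kcal/mol, is lower than that on the exo path, 26.0 kcal/mol. For the size of the gap, the blind forecast of 1.5 kcal/mol for the gap by which the endo path would lie below the other, both barriers taken in electronic energy above the reactant at its lowest located minimum at ωB97M-V/def2-TZVP//B3LYP-D3(BJ)/def2-SVP in the gas phase, came out 2.2 kcal/mol too small.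

Now I follow each path to its saddle point. On the endo path I find 2.25 Å for C3-S4 and 1.97 Å for C8-O1 at the endo transition state. On the exo path I find 2.30 Å for C3-S4 and 1.94 Å for C8-O1 at the exo transition state. Where do these saddle points sit along their paths? The transition state is central in both paths.

Time to commit. The endo path is favoured over the exo path, of the paths computed. Between the two barriers, the barrier in electronic energy above the reactant at its lowest located minimum at ωB97M-V/def2-TZVP//B3LYP-D3(BJ)/def2-SVP in the gas phase of the exo path lies 3.7 kcal/mol above that of the endo path.

What sets the two transition states apart? I take one question at a time. At the sulfur end, C3-S4 at the exo transition state, 2.30 Å, is longer than that bond at the endo transition state, 2.25 Å. Now the ring oxygen: the charge on O1 at the endo transition state, -0.69 e, is more negative than that at the exo transition state, -0.66 e. I check the remaining atoms and the other breaking bond: the two paths are about the same in the C8-O1 distance, the charge on C3, the charge on C8 and the charge on S4, all at the transition state.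

Do the two ends of the paths tell them apart? The reaction energy in electronic energy between the separate, relaxed molecules of the two sides at ωB97M-V/def2-TZVP//B3LYP-D3(BJ)/def2-SVP in the gas phase on the endo path, 9.1 kcal/mol, and that on the exo path, 9.1 kcal/mol, are about the same.

And at the level of the geometries? The barrier in electronic energy above the reactant at its lowest located minimum at B3LYP-D3(BJ)/def2-SVP in the gas phase on the endo path, 18.0 kcal/mol, is lower than that on the exo path, 20.9 kcal/mol.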